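Put yourself in the forecaster's seat, with nothing but the two drawings in front of you. The forecaster thought at once of a ring closure of an open four-carbon chain into a four-membered ring.

What can you read off the drawings yourself? The reactant is `C/[CH:3]=[CH:2]/[C:8](N)=[CH2:7]` and the product is `C[C@H:3]1[CH2:7][C:8](N)=[CH:2]1`. The chain runs over C3, C2, C8 and C7. C3 bears a methyl group, C8 bears an amino group, and C7 is a methylene end. The two ends are joined in the product, where C3-C7 forms. C2-C3 drops to a single bond. C8-C7 drops to a single bond. C8-C2 rises to a double bond. The reacting atoms make a ring of four atoms, and no bond breaks.

How did the reasoning go on from there? The forecaster reasoned that building a small ring from an open conjugated chain should cost energy overall. It reasoned that the barrier to closing would be the barrier of the reverse opening plus that cost. The amino group and the methyl group were expected to shift this figure only slightly. The forecaster also assumed that reaching the right shape of the chain would add something back. From the energy cost the forecaster inferred that the transition state should look like the ring, with the two ends already near each other. That was the basis for its guesses of the position of the saddle point and of the distance between the two ends.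

Now to the calculation, geometry before energy. You need one convention here: bond orders are Wiberg bond orders in the IAO basis and charges are IAO charges, at B3LYP-D3(BJ)/def2-SVP. At the saddle point the calculation gives C3-C7 at 2.17 Å at the transition state and a C3-C7 bond order of 0.59. How far along is that? By the calculation, C3-C7 has covered 57% of the way to its product bond order. For the ring itself the calculation gives C3-C7 at 1.57 Å at the product end of the path. The other bonds of the chain show a C8-C7 bond order of 1.29 at the transition state, a C8-C2 bond order of 1.47 and a C2-C3 bond order of 1.34. As for the course of events, along the path the bonds change in one stage.

Next the energies, and again you need a convention: what follows is electronic energy at ωB97M-V/def2-TZVP on geometries from B3LYP-D3(BJ)/def2-SVP in the gas phase wherever nothing else is named, with each barrier counted from the minimum at the reactant end of the path. How high is the climb? According to the calculation, the same saddle point gives a barrier in electronic energy above the minimum at the reactant end of the path in the gas phase of 40.1 kcal/mol at B3LYP-D3(BJ)/def2-SVP, 41.9 kcal/mol at M06-2X/def2-TZVP and 40.8 kcal/mol at ωB97M-V/def2-TZVP. For the whole step the calculation gives a reaction energy of 5.0 kcal/mol in electronic energy between the minima at the two ends of the path at ωB97M-V/def2-TZVP//B3LYP-D3(BJ)/def2-SVP in the gas phase.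

Now take the guesses one at a time. On the distance between the two ends: the blind forecast of 2.15 Å for C3-C7 at the transition state came out 0.02 Å too short, which counts as a hit. On the climb: the blind forecast of 42.0 kcal/mol for the barrier in electronic energy above the minimum at the reactant end of the path at ωB97M-V/def2-TZVP//B3LYP-D3(BJ)/def2-SVP in the gas phase came out 1.2 kcal/mol too high, which counts as a hit. On where the saddle point lies: the blind forecast that the transition state would be late does not hold: the saddle point is central.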